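Student: What does this step do to its atoms, and what can its barrier tell me about a further step of the same class?

Tutor: Let us start from the groups that the drawing places on and next to the reacting atoms: `[F:2][C:9][F:1].CC(C)(C(=O)C(F)(F)F)[C:8]#[CH:5]>>CC(C)(C(=O)C(F)(F)F)[C:8]1=[CH:5][C@@:9]1([F:2])[F:1]`. As drawn, from left to right, this step is an addition of a singlet carbene to an alkyne (a cyclopropene forms). One molecule, `[F:2][C:9][F:1]`, is a lone carbon, C9, that carries the two fluorines F1 and F2 and has no other neighbour. The other, `[CH:5]#[C:8]C(C)(C)C(=O)C(F)(F)F`, has its triple bond between C5 and C8 at the end of the chain. C5 is the terminal carbon and bears a hydrogen. C8 bears a carbon with two methyl groups on it, and that same carbon is joined to a ketone carbonyl, whose other side is a trifluoromethyl group. The carbonyl carbon stands two bonds from C8. Both new bonds end at C9: C9-C5 forms and C9-C8 forms. The link C5-C8, triple in the alkyne, is a double bond in the product, `CC(C)(C(=O)C(F)(F)F)[C:8]1=[CH:5][C:9]1([F:2])[F:1]`. In that product, C5, C8 and C9 make up a three-membered ring. Each barrier stands above the separated molecules; one level serves throughout, B3LYP-D3(BJ)/def2-SVP, and the energies are electronic; nothing was optimised in a solvent model: the gas-phase geometries are kept, and the energy in such a model is computed on them as they are. For this step a barrier of 5.1 kcal/mol in the gas phase stands beside one of 6.1 kcal/mol in a conductor-like polarizable continuum model of acetonitrile, a shift of +1.0 kcal/mol with the change of medium. Across the 101 steps counted in this class, the median of the shifts is +1.3 kcal/mol, and +0.9 kcal/mol to +1.7 kcal/mol is the span of eight in ten; this step belongs to those counted and lies within that span. As for a further step of this class, the barrier in the conductor-like model of acetonitrile is estimated as the one in the gas phase plus 1.3 kcal/mol; the margin on that is 0.4 kcal/mol (so far does the span reach from its median); such a margin leaves the continuum model's own error aside. Worked through for this step, 5.1 kcal/mol plus 1.3 kcal/mol equals 6.4 kcal/mol; the calculation in the conductor-like model of acetonitrile gives 6.1 kcal/mol; the gap, 0.3 kcal/mol, lies inside the margin; without the 1.3 kcal/mol of the rule the gap is 1.0 kcal/mol. This step's gas-phase barrier is better taken from ωB97M-V/def2-TZVP, which on the same geometries gives 12.3 kcal/mol.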